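Start with the drawing, `C[CH:6]1N=[C:2]1C[CH:9]=[CH2:4]>>C[CH:6]1N=[C:2]2C[CH:9]2[CH2:4]1`, and read off what sits at each reacting atom: C6 carries a methyl group, one hydrogen and the ring nitrogen, while C2 carries that nitrogen through a double bond and, outside the ring, a methylene group joined to C9. By its class are meant the steps of two public data sets, computed anew, that share its pattern of bonds formed, broken and changed in order between the same elements.

What is the reactant, then? It is an azirine, a ring of three atoms made of C2, C6 and the nitrogen, with the carbon-nitrogen double bond inside the ring and C6-C2 as its one carbon-carbon bond. On C2 sits an allyl chain: the methylene, then C9, then the terminal C4, with a double bond between C9 and C4. C9 bears one hydrogen and C4 bears two.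

Which atoms change their partners? Compare the two sides and you find four carbons involved: C2, C6, C4 and C9. The C6-C2 bond breaks, so the azirine ring opens at its carbon-carbon edge. C9-C2 forms, and C6-C4 forms. C9-C4 drops to a single bond. Does the nitrogen take part? As drawn, no: it stays bonded to C6, and its double bond to C2 stands on both sides.

And what is new in the product, `C[CH:6]1[CH2:4][CH:9]2C[C:2]2=N1`? You now have two rings that share the C2-C9 bond: a ring of three carbons, closed by the methylene, and a ring of five atoms that holds the nitrogen. C6 still bears its methyl group, and C4 is now a ring methylene between C6 and C9.

Both barriers are electronic energies in the gas phase, counted from the minimum at the reactant end of the path, on geometries from B3LYP-D3(BJ)/def2-SVP. 75.2 kcal/mol at M06-2X/def2-TZVP, 77.6 kcal/mol at ωB97M-V/def2-TZVP: this step's barrier moves by +2.4 kcal/mol between the two. The 256 steps of its class computed alike show +0.8 kcal/mol in the median for that change, eight of ten between -0.4 kcal/mol and +2.1 kcal/mol: this step lies over the upper end of that span. A next step of this class computed alike: its barrier at M06-2X/def2-TZVP plus the class's median, give or take 1.3 kcal/mol, is what to expect at ωB97M-V/def2-TZVP: it held in eight of ten or more of these steps. For this step the sum is 76.0 kcal/mol and the barrier at ωB97M-V/def2-TZVP 77.6 kcal/mol: 1.6 kcal/mol apart, outside the allowance; with nothing added the two barriers lie 2.4 kcal/mol apart; this step is one of the 256 steps counted.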